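Note to self: what sits on and next to the reacting atoms, read straight off `CN(C)C(=O)[C:5]1=[CH:7][C@@H:4]2[CH:6]=[CH:10][C@H:3]1[C:2](=O)[O:9]2>>O=[C:2]=[O:9].CN(C)C(=O)[c:5]1[cH:3][cH:10][cH:6][cH:4][cH:7]1`. C3 and C4 are the two bridgeheads, and each carries one hydrogen. C3 is bonded to C2, C5 and C10; C4 is bonded to O9, C6 and C7. C2 is a carbonyl carbon with its own doubly bonded oxygen, and O9 is its other neighbour, so C2 and O9 make up a lactone bridge. The one substituent on the whole skeleton is the dimethylamide group. It sits on C5, an alkene carbon bonded directly to C3. C7, the other end of that double bond, carries a hydrogen and is bonded to C4, so the way from C5 to C4 runs through C7. C6 and C10 make up the other ring double bond, with one hydrogen on each, C6 bonded to C4 and C10 bonded to C3.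

The step drawn here, read from left to right, is a retro-Diels-Alder loss of carbon dioxide from the bicyclic adduct of a 2-pyrone and an alkyne.

Three two-atom bridges join C3 and C4: C5 with C7, C10 with C6, and C2 with O9. The six carbons C3, C5, C7, C4, C6 and C10 make a six-membered ring with two double bonds, and C2 and O9 link C3 to C4 outside that ring.

Two bonds break in this step: C3-C2, a carbon-carbon bond, and C4-O9, a carbon-oxygen bond. C2 and O9 stay bonded to each other and leave as carbon dioxide. O9-C2 rises to a double bond, so C2 ends up with two double bonds to oxygen. The six-membered carbon ring stays behind and becomes a benzene ring, with the dimethylamide group still on C5. C3-C5, C3-C10, C4-C7 and C6-C4, all drawn single in the reactant, each gain double-bond character. C5-C7 and C10-C6, the drawn ring double bonds, end as ring bonds of the benzene ring, alike as drawn with the other four. The hydrogens on C3 and C4 stay where they are. C3 and C4 are stereocentres as drawn, and the product has none. One molecule goes in, two come out.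

Counted from the minimum at the reactant end of the path, the energies are electronic, at B3LYP-D3(BJ)/def2-SVP in the gas phase; how far a bond has come is measured by the share made of its change in Wiberg bond order from end to end of the path. The step has a barrier of 14.5 kcal/mol and a reaction energy of -52.4 kcal/mol. The saddle point in numbers: C3-C2 1.72 Å (bond order 0.68) and C4-O9 1.94 Å (bond order 0.44). The 372 steps of its class, computed alike, have a median of 39% for how far the two breaking bonds have come at the saddle point, and eight of ten lie between 36% and 41%; here it is 38% on the mean: this step lies inside that span. Halved at the median of their reaction energies, -53.4 kcal/mol, these steps show a median of 39% at the saddle points of the more downhill half and of 39% in the other half: within a point of each other: in this class the two halves do not part; this step is of the less downhill half. Over 167 classes computed alike the classes' saddle points lie at a median of 26% in the most downhill third of the classes, by their median reaction energies (-107.9 kcal/mol to -35.0 kcal/mol), of 39% in the middle third and of 51% in the third at the uphill end (-7.8 kcal/mol to +38.4 kcal/mol); this step's class, at -53.4 kcal/mol, stands in the first third; for related steps textbooks know this direction, the more downhill the earlier the saddle point, as the Hammond postulate. Over the steps of this step's class the bond in C3-C2's place is the further along at the saddle point in 0 of every 100, the one in C4-O9's place in 83; in 17 the two are level or no call can be made; in this step C4-O9 is the further along. A next step of this step's class has 3 points to allow for around the class's median: eight of ten or more of its steps keep within that.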